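`C[N:5]=[N+:6]=[N-:9].COC(=O)[C:1](OC(C)=O)=[CH2:3]`

Bonds to be made: N5-C3 forms and N9-C1 forms. That joins the azide `C[N:5]=[N+:6]=[N-:9]` through its two outer nitrogens to the two alkene carbons of `COC(=O)[C:1](OC(C)=O)=[CH2:3]`. C1 carries both the methyl ester group and the acetoxy group; C3 is the methylene end. N5 is the nitrogen that carries the methyl group, N9 is the terminal one with the formal negative charge, and N6 in the middle has the formal positive charge.

In the drawn product `COC(=O)[C@@:1]1(OC(C)=O)[N:9]=[N:6][N:5](C)[CH2:3]1` C3-C1 and N5-N6 each drop to a single bond and N6-N9 stays a double bond as drawn. The ring of the product has five members: C1, N9, N6, N5, C3. C1 ends up with four different neighbours, so it is a stereocentre. In the transition state, the carbonyl group of the methyl ester is s-cis to the reacting C3-C1 double bond.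

A note on how the numbers are made, for later. The saddle point and the minima on both sides were optimised at B3LYP-D3(BJ)/def2-SVP. Every other level is a single point on those structures.

Questions for myself. How high is the barrier? How does the number differ when the level is changed, with the structures kept? What does each of the five other levels do to it?

Convention before any energy: the level is B3LYP-D3(BJ)/def2-SVP in the gas phase and the energies are given in electronic energy, unless something else is named; a barrier is counted from the separated molecules.

Shifts come before the absolute values, and I start with the same method name and the other basis set. There, in electronic energy in the gas phase, the change from B3LYP-D3(BJ)/def2-SVP to B3LYP-D3(BJ)/6-31G(d)//B3LYP-D3(BJ)/def2-SVP moves the barrier, counted from the separated molecules, by 0.5 kcal/mol, which counts as about the same. For the next level on the same basis set as the geometry, in electronic energy in the gas phase, the change from B3LYP-D3(BJ)/def2-SVP to PBE0-D3(BJ)/def2-SVP//B3LYP-D3(BJ)/def2-SVP moves the barrier, counted from the separated molecules, by 0.6 kcal/mol, which counts as about the same. Next come the two levels that share a name and differ in basis set. For the one, in electronic energy in the gas phase, the change from B3LYP-D3(BJ)/def2-SVP to M06-2X/6-31G(d)//B3LYP-D3(BJ)/def2-SVP raises the barrier, counted from the separated molecules, by 2.5 kcal/mol. For the other, in electronic energy in the gas phase, the change from B3LYP-D3(BJ)/def2-SVP to M06-2X/6-311+G(d,p)//B3LYP-D3(BJ)/def2-SVP raises the barrier, counted from the separated molecules, by 4.2 kcal/mol. One level is left, and in electronic energy in the gas phase, the change from B3LYP-D3(BJ)/def2-SVP to ωB97X-D/def2-TZVP//B3LYP-D3(BJ)/def2-SVP raises the barrier, counted from the separated molecules, by 8.7 kcal/mol.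

Now the barriers themselves, all six side by side for quick look-up: the barrier in electronic energy above the separated molecules in the gas phase, always with the saddle point and the minima on both sides as optimised at B3LYP-D3(BJ)/def2-SVP, comes to 10.2 kcal/mol at B3LYP-D3(BJ)/def2-SVP, 9.7 kcal/mol at B3LYP-D3(BJ)/6-31G(d), 14.4 kcal/mol at M06-2X/6-311+G(d,p), 12.7 kcal/mol at M06-2X/6-31G(d), 9.6 kcal/mol at PBE0-D3(BJ)/def2-SVP and 18.9 kcal/mol at ωB97X-D/def2-TZVP.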